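Bonds to make and break, by atom label, from this drawing: `C[C:2](=[CH2:7])[CH-:9][N+:4]#[C:8]c1ccc(Br)cc1>>C[C:2]1=[CH:9][N:4]=[C:8](c2ccc(Br)cc2)[CH2:7]1`. The step drawn here, read from left to right, is a 1,5-electrocyclisation of a C-vinyl nitrile ylide. One bond has to be made: C8-C7 forms, joining the two ends of the chain. Nothing is cut outright; the other drawn changes are changes of bond order. C2-C7 drops to a single bond, C9-C2 rises to a double bond, and C8-N4 drops to a double bond. The reactant `[CH2:7]=[C:2](C)[CH-:9][N+:4]#[C:8]c1ccc(Br)cc1` is an open chain of five atoms running C7, C2, C9, N4, C8. C7 is a methylene end, double-bonded to C2, and C2 carries a methyl group. C9 bears one hydrogen and the formal negative charge. N4 bears the formal positive charge and is triple-bonded to C8. C8 carries a para-bromophenyl group. The product `C[C:2]1=[CH:9][N:4]=[C:8](c2ccc(Br)cc2)[CH2:7]1` has a new five-membered ring with one nitrogen and four carbons, and no formal charges. C7 is now a ring methylene bonded to C8, C8 bears the aryl group and a double bond to N4, and C9 bears its hydrogen and a double bond to C2. The two barriers told here count from the reactant at its lowest located minimum; in this class one molecule passes through the saddle point; all at B3LYP-D3(BJ)/def2-SVP in the gas phase, the geometries and harmonic frequencies too. Vibrations keep half a quantum each even at absolute zero: the zero-point energy; its change on the way to the saddle point goes into the barrier. In electronic energy the barrier is 12.8 kcal/mol, with zero-point energy 12.3 kcal/mol: this step's correction comes to -0.5 kcal/mol. Counted over 73 of the class's steps, the correction has a median of -0.5 kcal/mol; the middle four fifths reach from -0.6 kcal/mol to -0.3 kcal/mol; the step told here lies inside that range. For a further step of the class: its electronic barrier less 0.5 kcal/mol, margin 0.2 kcal/mol: enough in at least four of five counted steps. Here: 12.3 kcal/mol with the median correction, 12.3 kcal/mol by the calculation: 0.0 kcal/mol apart, inside the margin.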